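In `CO[C@H:4]1[CH2:6][N:8](C)[C:5]1=O>>CO[CH:4]=[CH2:6].C[N:8]=[C:5]=O`, a methoxy group sits on C4, a methyl group on N8 and a carbonyl oxygen on C5, and C6 is a methylene carbon.

The step drawn here, read from left to right, is a [2+2] cycloreversion of a beta-lactam to an alkene and an isocyanate.

What stands on the left? One molecule, `CO[C@H:4]1[CH2:6][N:8](C)[C:5]1=O`, with a four-membered ring of three carbons and one nitrogen. C4 is joined to C5 and C6, and N8 is joined to C5 and C6.

What stands on the right? Two molecules: methyl vinyl ether, `[CH2:6]=[CH:4]OC`, holds C4 and C6, and methyl isocyanate, `C[N:8]=[C:5]=O`, holds N8 and C5.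

Which bonds change? C4-C5 and C6-N8 break. The product side joins no new pair of atoms. C4-C6 rises to a double bond, and N8-C5 rises to a double bond.

What else marks the reacting atoms? C4 also bears one hydrogen and is the stereocentre of the lactam; neither product has a stereocentre. C5 ends with double bonds to N8 and to its oxygen.

Both levels are run on one set of geometries, from B3LYP-D3(BJ)/def2-SVP; electronic energies in the gas phase are used throughout; each reaction energy is taken between the separate, relaxed molecules of the two sides. From B3LYP/def2-SVP to B3LYP-D3(BJ)/def2-SVP this step's reaction energy goes from 7.4 kcal/mol to 11.8 kcal/mol: the reaction energy shifts by +4.4 kcal/mol. Over 46 counted steps of this class, the shift has a median of +5.2 kcal/mol, eight of ten from +4.4 kcal/mol to +6.2 kcal/mol; among those counted, this step lies at the lower end of that span. Given a further step of the class, the reaction energy at B3LYP-D3(BJ)/def2-SVP is estimated as the one at B3LYP/def2-SVP plus 5.2 kcal/mol, with a margin of 1.0 kcal/mol, as far as that span reaches from the median; that margin is on the change of level alone. For this step the rule yields 7.4 kcal/mol plus 5.2 kcal/mol, that is 12.6 kcal/mol; at B3LYP-D3(BJ)/def2-SVP the calculation gives 11.8 kcal/mol; the two values lie 0.8 kcal/mol apart, inside the margin.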